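`C/[CH:3]=[N+:9](/C)[O-:5].CC(C)(Br)[CH:1]=[O:4]`

Start with the groups around the reacting atoms. In the nitrone, C3 carries a methyl group and a hydrogen. Its neighbour N9 carries a second methyl group and the oxygen O5, with a positive formal charge on N9 and a negative one on O5. In the aldehyde, C1 carries a hydrogen and is bonded to the carbonyl oxygen O4. Next to C1 stands a carbon holding two methyl groups and a bromine.

Drawn in full, the step reads `C/[CH:3]=[N+:9](/C)[O-:5].CC(C)(Br)[CH:1]=[O:4]>>CC(C)(Br)[C@@H:1]1[O:5][N:9](C)[C@H:3](C)[O:4]1`. As drawn, from left to right, this step is a 1,3-dipolar cycloaddition of a nitrone to a carbonyl group.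

The drawing tells us what has to change. C3-O4 forms, O5-C1 forms, C3-N9 drops to a single bond, and O4-C1 drops to a single bond. C1 and C3 each keep their hydrogen, and the carbon with the bromine stays as it was. In the product, N9 and O5 carry no formal charge. The product is a five-membered ring of two carbons and three heteroatoms. The transition state on this path has the exo shape.

How high is the climb to that transition state? And if a colleague quotes a different figure for the same saddle point, what sits behind that figure?

What follows is electronic energy at ωB97M-V/def2-TZVP on geometries from B3LYP-D3(BJ)/def2-SVP in the gas phase wherever nothing else is named, with each barrier counted from the separated molecules. The calculation gives the step a barrier of 5.8 kcal/mol in electronic energy above the separated molecules at ωB97M-V/def2-TZVP//B3LYP-D3(BJ)/def2-SVP in the gas phase. That figure treats the nuclei as standing still. Next in line comes a barrier of 8.0 kcal/mol in electronic energy with zero-point energy above the separated molecules at ωB97M-V/def2-TZVP//B3LYP-D3(BJ)/def2-SVP in the gas phase.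

The enthalpy of activation is the heat content of the transition state minus that of the separated reactants. On that scale the step carries a barrier of 7.1 kcal/mol in enthalpy above the separated molecules at ωB97M-V/def2-TZVP//B3LYP-D3(BJ)/def2-SVP in the gas phase.

Free energy comes next, and here the treatment of the low modes and the standard state both have to be named. The plain harmonic treatment gives a barrier of 21.8 kcal/mol in free energy (harmonic, 1 atm) above the separated molecules at ωB97M-V/def2-TZVP//B3LYP-D3(BJ)/def2-SVP in the gas phase. With the low modes handled separately, the figure is a barrier of 22.2 kcal/mol in free energy (low modes after Grimme, 1 atm) above the separated molecules at ωB97M-V/def2-TZVP//B3LYP-D3(BJ)/def2-SVP in the gas phase. Moving to the other standard state brings a barrier of 19.9 kcal/mol in free energy (harmonic, 1 M) above the separated molecules at ωB97M-V/def2-TZVP//B3LYP-D3(BJ)/def2-SVP in the gas phase. The same standard state with the low modes handled separately brings a barrier of 20.3 kcal/mol in free energy (low modes after Grimme, 1 M) above the separated molecules at ωB97M-V/def2-TZVP//B3LYP-D3(BJ)/def2-SVP in the gas phase.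

Now keep the geometries fixed and change the method used for the energy. On the geometries optimised at B3LYP-D3(BJ)/def2-SVP, the saddle point's and those of the minima on both sides, the barrier in electronic energy above the separated molecules in the gas phase comes to 4.6 kcal/mol at B3LYP-D3(BJ)/def2-SVP, 10.7 kcal/mol at B3LYP/6-31G(d), 9.9 kcal/mol at B3LYP-D3(BJ)/def2-TZVP, 10.0 kcal/mol at ωB97X-D/def2-TZVP and 5.8 kcal/mol at ωB97M-V/def2-TZVP. Taking the levels one at a time, set against B3LYP-D3(BJ)/def2-SVP, B3LYP/6-31G(d)//B3LYP-D3(BJ)/def2-SVP raises the barrier, counted from the separated molecules, by 6.1 kcal/mol, both in electronic energy in the gas phase. Next, set against B3LYP-D3(BJ)/def2-SVP, B3LYP-D3(BJ)/def2-TZVP//B3LYP-D3(BJ)/def2-SVP raises the barrier, counted from the separated molecules, by 5.3 kcal/mol, both in electronic energy in the gas phase. Then, set against B3LYP-D3(BJ)/def2-SVP, ωB97X-D/def2-TZVP//B3LYP-D3(BJ)/def2-SVP raises the barrier, counted from the separated molecules, by 5.4 kcal/mol, both in electronic energy in the gas phase.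

Where does the step lead? The step shows a -6.8 kcal/mol reaction energy in electronic energy between the minima at the two ends of the path at B3LYP-D3(BJ)/def2-SVP in the gas phase. The calculation finishes on a -13.9 kcal/mol reaction energy in electronic energy between the minima at the two ends of the path at ωB97M-V/def2-TZVP//B3LYP-D3(BJ)/def2-SVP in the gas phase.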